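The bonds to be made and broken in this step are named by the atom labels of `[CH2:1]=[N+:8]=[N-:5].COC(=O)[C:6]#[C:2]C(F)(F)F>>COC(=O)[C:6]1=[C:2](C(F)(F)F)[CH2:1][N:8]=[N:5]1`. The step drawn here, read from left to right, is a 1,3-dipolar cycloaddition of a diazo compound to an alkyne. Two bonds have to be made, C1-C2 and N5-C6, and no bond is lost outright. One reactant is diazomethane, a chain of three heavy atoms: the methylene carbon C1, the central nitrogen N8 with a formal positive charge, and the terminal nitrogen N5 with a formal negative charge. C1 carries two hydrogens and no other substituent. As drawn, a double bond joins C1 to N8, and another joins N8 to N5. The other reactant is an alkyne substituted at both ends. C6 and C2 share the triple bond, and neither carries a hydrogen. C6 bears a methyl ester group through its carbonyl carbon, and C2 bears a trifluoromethyl group. The drawing pairs the ends in one way: the methylene carbon C1 goes to C2, the carbon with the trifluoromethyl group, and the terminal nitrogen N5 goes to C6, the carbon with the ester group. The central nitrogen N8 takes no new partner. In the same step, C1-N8 drops to a single bond, and C2-C6, a triple bond in the alkyne, is a double bond in the product. N8-N5 is drawn as a double bond on both sides of the arrow. The product is a neutral ring of five atoms, three carbons and two nitrogens, with C1 as a ring methylene between C2 and N8, and with the trifluoromethyl and ester groups on the two ends of the ring's carbon-carbon double bond. The geometries come from B3LYP-D3(BJ)/def2-SVP; the barriers, electronic energies in the gas phase, count from the separated molecules. Between M06-2X/def2-TZVP and ωB97M-V/def2-TZVP this step's barrier moves by -0.3 kcal/mol: from 5.6 kcal/mol to 5.3 kcal/mol. Its class, 226 steps computed alike, has a median of -1.9 kcal/mol for that change, with eight of ten from -2.4 kcal/mol to -1.4 kcal/mol: this step lies over the upper end of that span. Add the class's median to a barrier at M06-2X/def2-TZVP: in eight of ten or more of these steps the sum lay within 0.5 kcal/mol of the barrier at ωB97M-V/def2-TZVP; on a next step of the class allow for as much. Tried on this step: 3.7 kcal/mol expected, 5.3 kcal/mol found at ωB97M-V/def2-TZVP: off by 1.6 kcal/mol, outside the allowance.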